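Let us start at the board with the tert-butyl case, `CC(C)(C)[CH:1]=[N+:5]=[N-:9].FC(F)[C:4]#[CH:7]>>CC(C)(C)[C@H:1]1[N:5]=[N:9][CH:7]=[C:4]1C(F)F`. The diazo compound `CC(C)(C)[CH:1]=[N+:5]=[N-:9]` carries its tert-butyl group on C1, and the alkyne `[CH:7]#[C:4]C(F)F` carries a difluoromethyl group on C4, while C7 bears a hydrogen. As drawn, C1-C4 and N9-C7 form, C1-N5 drops to a single bond, and C4-C7 goes from a triple to a double bond. The product `CC(C)(C)[C@H:1]1[N:5]=[N:9][CH:7]=[C:4]1C(F)F` has a ring of five atoms, and its tert-butyl group stands on the ring atom next to the one bearing difluoromethyl. Now we rub out one group. The partner becomes `[N-:9]=[N+:5]=[CH:1]c1ccccc1`, with phenyl in place of tert-butyl, and the alkyne stays as it was. The change sits on C1 itself, an atom that gains a bond.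

What would we say from the drawings alone? The forecaster reasoned that the difluoromethyl group would drain electron density from the triple bond. It expected the main interaction to run from the filled orbital of the diazo compound into the empty orbital of the alkyne. A tert-butyl group should donate electrons and make C1 more nucleophilic. To the forecaster a phenyl group would conjugate with the diazo unit and make it less nucleophilic. It also expected that conjugation to be lost on the way to the transition state. The forecaster judged that the tert-butyl group would bring some penalty beside the difluoromethyl group, but that this penalty would be smaller than the electronic gain. It concluded that the tert-butyl member should have the lower barrier, with the gap partly offset by that penalty.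

Barriers are counted from the separated molecules; unless something else is named they are given in electronic energy, in the gas phase, at ωB97M-V/def2-TZVP//B3LYP-D3(BJ)/def2-SVP. The blind forecast that the tert-butyl member would have the lower barrier holds: the barrier in electronic energy above the separated molecules at ωB97M-V/def2-TZVP//B3LYP-D3(BJ)/def2-SVP in the gas phase for the phenyl member, 11.0 kcal/mol, is higher than that for the tert-butyl member, 9.1 kcal/mol. As for the size of the gap, the blind forecast of 2.0 kcal/mol for the gap by which the tert-butyl member would lie below the other, both barriers taken in electronic energy above the separated molecules at ωB97M-V/def2-TZVP//B3LYP-D3(BJ)/def2-SVP in the gas phase, came out 0.1 kcal/mol too large, which counts as a hit. Across the pair, the barrier in electronic energy above the separated molecules at ωB97M-V/def2-TZVP//B3LYP-D3(BJ)/def2-SVP in the gas phase of the tert-butyl member lies 1.9 kcal/mol below that of the phenyl member.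

Now we look at the two transition states, one bond at a time. The group sits on C1. The bond to ask about is C1-C4. C1-C4 at the transition state of the tert-butyl member, 2.31 Å, is longer than that bond at the transition state of the phenyl member, 2.25 Å. Then we turn to N9-C7, and to how far each forming bond has come. For that question, the bond orders are of Wiberg's kind, in the IAO basis, at B3LYP-D3(BJ)/def2-SVP. The two members are about the same in the N9-C7 distance, the mean share of their change in bond order that the two forming bonds have made and the synchronicity, all at the transition state. Looking at the phenyl structure on its own, at the transition state of the phenyl member, C1-C4 and N9-C7 are about equally far along. Where do these saddle points stand along their paths? The transition state is early in both members.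

Where does the step end for each member? The reaction energy in electronic energy between the separate, relaxed molecules of the two sides at ωB97M-V/def2-TZVP//B3LYP-D3(BJ)/def2-SVP in the gas phase for the phenyl member, -56.8 kcal/mol, is higher than that for the tert-butyl member, -62.2 kcal/mol.

One more pair of barriers goes on the board. The barrier in electronic energy above the separated molecules at B3LYP-D3(BJ)/def2-SVP in the gas phase for the tert-butyl member, 3.7 kcal/mol, is lower than that for the phenyl member, 7.1 kcal/mol.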